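In `O=[C:8]=[CH:3]C(F)(F)F.Fc1cc(F)cc([CH:9]=[O:1])c1>>O=[C:8]1[C@H:3](C(F)(F)F)[C@@H:9](c2cc(F)cc(F)c2)[O:1]1`, which bonds have to be made and broken, and how far does the barrier of this step depend on the calculation behind it?

The step drawn here, read from left to right, is a [2+2] cycloaddition of a ketene with a carbonyl compound to a beta-lactone.

Two bonds have to form, C3-C9 and C8-O1, and each joins an atom of one molecule to an atom of the other. No pair of bonded atoms comes apart. C3-C8 drops to a single bond, and C9-O1 drops to a single bond, so each molecule gives up one double bond.

Now the two molecules. The ketene is `O=[C:8]=[CH:3]C(F)(F)F`. Its C8 stands between an unlabelled oxygen and C3, with a double bond to each. C3 carries one hydrogen and the trifluoromethyl group. The other molecule is the aldehyde `[O:1]=[CH:9]c1cc(F)cc(F)c1`. Its C9 has a double bond to O1 and also carries one hydrogen and a benzene ring. That ring bears two fluorine atoms, each meta to the ring carbon attached to C9, and none of its atoms stands among the bonds that change. O1 is bonded to C9 alone.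

The labels pair the atoms crosswise: C3, the carbon with the trifluoromethyl group, meets C9, the aldehyde carbon, while C8, the central carbon of the ketene, meets O1.

What is new in the product, `O=[C:8]1[O:1][C@H:9](c2cc(F)cc(F)c2)[C@H:3]1C(F)(F)F`, is a four-membered ring of C3, C9, O1 and C8. C8 keeps its unlabelled oxygen as a carbonyl group and now bears O1 as well. C3 and C9 are now stereocentres, each drawn with a defined configuration: C3 bears its hydrogen and the trifluoromethyl group, and C9 bears its hydrogen and the difluorophenyl ring.

The geometries come from B3LYP-D3(BJ)/def2-SVP; the barriers, electronic energies in the gas phase, count from the separated molecules.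

This step's barrier is 23.6 kcal/mol at M06-2X/def2-TZVP and 22.9 kcal/mol at ωB97M-V/def2-TZVP: it moves by -0.7 kcal/mol.

In its class, 357 steps computed alike, the same change comes to -0.9 kcal/mol in the median and to between -1.3 kcal/mol and 0.0 kcal/mol in eight of ten: this step lies inside that span.

What to allow for on a next step of this class computed alike: 0.9 kcal/mol around the barrier at M06-2X/def2-TZVP with the class's median added, as in eight of ten or more of these steps.

On this step itself 23.6 kcal/mol with the median added gives 22.7 kcal/mol, 0.2 kcal/mol from the 22.9 kcal/mol at ωB97M-V/def2-TZVP: within that allowance.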